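Take a look at this step with me: `COc1ccc([CH:7]=[N+:1]=[N-:4])cc1.FC(F)(F)OC[C:5]#[CH:2]>>COc1ccc([C@@H:7]2[N:1]=[N:4][CH:2]=[C:5]2COC(F)(F)F)cc1`. The forecaster thought that the methoxy group on the benzene ring would raise the occupied orbital of the diazo unit. It reasoned that this would make C7 the nucleophilic end of that unit. The step drawn here, read from left to right, is a 1,3-dipolar cycloaddition of a diazo compound to an alkyne. Partner A is `COc1ccc([CH:7]=[N+:1]=[N-:4])cc1`, which bears N1, N4 and C7, and partner B is `[CH:2]#[C:5]COC(F)(F)F`, which bears C2 and C5.

Now read the drawing with me. Two bonds form, C7-C5 and N4-C2, and a five-membered ring closes through C7, N1, N4, C2 and C5. C5 carries the methylene group with its trifluoromethoxy ether, and C2 carries only a hydrogen.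

What would somebody with nothing but these structures say about the barrier? The forecaster reasoned that the diazo carbon should prefer the unsubstituted alkyne end. The forecaster concluded that attack of C7 on C5 would be the less natural sense of addition and would push the barrier up. The forecaster assumed a large entropic cost for joining two molecules on top of that.

And where should the saddle point lie on the way to the product? The forecaster argued that forming two sigma bonds and a ring at the cost of one pi bond of the alkyne and one of the diazo unit would make the step strongly exergonic. It reasoned that the transition state should therefore come before the midpoint of the path. The forecaster expected both new bonds to be still long there. The forecaster pictured C7-C5 as the leading bond and N4-C2 as the trailing one, since C7 would be doing the attacking.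

Now open the calculation, and take the shape of the path. The path has a single stage, and the saddle point carries a single imaginary frequency of 443i cm-1. Before we read any bond, one convention: by bond order is meant the Wiberg bond order in the IAO basis, by charge the IAO charge, at B3LYP-D3(BJ)/def2-SVP.

Where do the two new bonds stand at the saddle point? Look at the bond from C7 to C5. Set C7-C5 at 1.50 Å at the product end of the path beside C7-C5 at 2.29 Å at the transition state. The forecast of 2.25 Å for C7-C5 proved 0.04 Å too short, which counts as a hit. Now the bond from N4 to C2. The structures give N4-C2 at 1.43 Å at the product end of the path and N4-C2 at 2.23 Å at the transition state. The forecast of 2.50 Å for N4-C2 proved 0.27 Å too long.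

How far have the bonds come, then? The new bonds stand at C7-C5 with a bond order of 0.28 and N4-C2 with a bond order of 0.29. Beside them you can read C7-N1 with a bond order of 1.27, C5-C2 with a bond order of 2.54 and N1-N4 with a bond order of 2.27. Counted as progress, C7-C5 has made 28% of its change in bond order, and N4-C2 has made 27% of its change in bond order. The calculation assigns a synchronicity of 0.98 at the transition state. The two forming bonds have made 27% of their change in bond order on average at the transition state. The blind forecast that the transition state would be early holds: the saddle point is early.

Does charge move across as the partners meet? Partner A has given up 0.12 e of charge at the transition state, and partner B has taken up 0.12 e of charge at the transition state. Turn to the frontier orbitals, where the gap from the HOMO of partner A to the LUMO of partner B at B3LYP-D3(BJ)/def2-SVP, 5.2 eV, is smaller than the gap from the HOMO of partner B to the LUMO of partner A at B3LYP-D3(BJ)/def2-SVP, 6.4 eV.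

What does all this cost? Energies are given in free energy (harmonic, 1 atm) at ωB97M-V/def2-TZVP//B3LYP-D3(BJ)/def2-SVP in the gas phase and a barrier is counted from the separated molecules, unless something else is named. Getting the partners into shape is the opening bill. The electronic distortion energy of partner B at B3LYP-D3(BJ)/def2-SVP in the gas phase, 10.4 kcal/mol, is smaller than that of partner A, 17.3 kcal/mol. Set against those two costs stands an electronic interaction energy of -18.9 kcal/mol between the two distorted partners at the transition state at B3LYP-D3(BJ)/def2-SVP in the gas phase. On that footing the climb comes to a barrier of 8.7 kcal/mol at B3LYP-D3(BJ)/def2-SVP in the gas phase, in electronic energy, above the separated molecules. Across the whole step you then have a -38.6 kcal/mol reaction energy at ωB97M-V/def2-TZVP//B3LYP-D3(BJ)/def2-SVP in the gas phase, in free energy (harmonic, 1 atm), between the separate, relaxed molecules of the two sides. And how high is the barrier you care about? Level after level on the same structures (the saddle point and the minima on both sides, from B3LYP-D3(BJ)/def2-SVP), the barrier in free energy (harmonic, 1 atm) above the separated molecules in the gas phase reads 23.0 kcal/mol at B3LYP-D3(BJ)/def2-SVP, 25.9 kcal/mol at M06-2X/6-31G(d), 27.0 kcal/mol at ωB97X-D/6-311+G(d,p), 29.7 kcal/mol at ωB97X-D/def2-TZVP and 27.1 kcal/mol at ωB97M-V/def2-TZVP. The blind forecast of 28.0 kcal/mol for the barrier in free energy (harmonic, 1 atm) above the separated molecules at ωB97M-V/def2-TZVP//B3LYP-D3(BJ)/def2-SVP in the gas phase proved 0.9 kcal/mol too high, which counts as a hit.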